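The bonds that have to be made and broken are read from the labelled reaction `Cl[C:9](=[CH2:7])[CH:6]=[O:8].C1C[CH:4]=[CH:2]1>>Cl[C:9]1=[CH:6][O:8][C@@H:4]2CC[C@@H:2]2[CH2:7]1`. The step drawn here, read from left to right, is a hetero-Diels-Alder reaction of a heterodiene with an alkene. Two bonds form, C7-C2 and O8-C4, and no bond of the reactants breaks outright; every other change is a change of bond order. The heterodiene `[CH2:7]=[C:9](Cl)[CH:6]=[O:8]` is an unsaturated aldehyde whose reacting chain runs through C7, C9, C6 and O8. Its carbon-carbon double bond joins the methylene carbon C7 to C9, and its carbon-oxygen double bond joins the aldehyde carbon C6 to O8. The alkene `[CH:4]1=[CH:2]CC1` is cyclobutene, a ring of four carbon atoms with its double bond between C2 and C4. In the product `Cl[C:9]1=[CH:6][O:8][C@@H:4]2CC[C@@H:2]2[CH2:7]1`, C7 is bonded to C2 and O8 is bonded to C4. C7-C9 drops to a single bond, C6-O8 drops to a single bond, and C2-C4 drops to a single bond. C9-C6 rises to a double bond. The new ring of the product has six atoms, C9, C6, O8, C4, C2 and C7, one of them oxygen, and it is fused to the ring of four carbon atoms through the bond between C2 and C4. The reacting atoms carry the following groups. C9 bears a chlorine atom, which stays on C9 in the product, and that carbon stands between C7 and C6 in the chain. C6 bears one hydrogen atom and C7 bears two. C2 and C4 each bear one hydrogen atom, and each is bonded to one methylene group of the cyclobutene ring. These two methylene groups are bonded to each other and take no part in any bond change. In the product, C2 and C4 are stereocentres as drawn, C7 is a methylene group between C9 and C2, and O8 links C6 to C4. At the saddle point the reacting atoms form a ring of six atoms, and the shape of the transition state is exo. How far a bond has come means the share that it has made of its change in Wiberg bond order between the path's two ends; energies are electronic, at B3LYP-D3(BJ)/def2-SVP, in the gas phase, counted from the complex of the two partners. The barrier comes to 19.6 kcal/mol, the reaction energy to -31.4 kcal/mol. The saddle point has C7-C2 at 2.03 Å (bond order 0.46) and O8-C4 at 2.27 Å (bond order 0.23). On the mean the two forming bonds have come 35% of their way at the saddle point; the 165 steps of its class computed alike show a median of 35%, eight of ten between 28% and 42%: this step lies inside that span. These steps split at their median reaction energy, -29.0 kcal/mol: the more downhill half has its saddle points at a median of 30%, the other half at 39%: in this class the bonds have come less far at the saddle points of the more downhill steps; this step is of the more downhill half. Taken class by class, 87 classes computed alike: the classes' saddle points lie at a median of 27% in the third with the most downhill median reaction energies (-107.9 kcal/mol to -31.5 kcal/mol), 39% in the middle third, 51% in the third at the uphill end (-9.5 kcal/mol to +39.7 kcal/mol); this step's class, at -29.0 kcal/mol, belongs to the middle third; for related steps textbooks know this direction, the more downhill the earlier the saddle point, as the Hammond postulate. In 63 of every 100 steps of this step's class the bond that stands in C7-C2's place is further along at the saddle point than the one in O8-C4's, in 0 the other way round; in 37 the two are level or no call can be made; in this step C7-C2 is the further along.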